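`C[C:7]#[N+:1][CH2-:6].CC[C:2]#[C:4]C>>CC[C:2]1=[C:4](C)[CH2:6][N:1]=[C:7]1C`
`C[C:7]#[N+:1][CH2-:6].COC[C:2]#[C:4]C>>COC[C:2]1=[C:4](C)[CH2:6][N:1]=[C:7]1C`
As drawn, from left to right, either reaction is a 1,3-dipolar cycloaddition of a nitrile ylide to an alkyne.

The ethyl member and the methoxymethyl member start from the same nitrile ylide. In this ylide, C7 carries a methyl group and is joined by a triple bond to N1, which bears a formal positive charge; N1 is bonded in turn to C6, a methylene end with a formal negative charge. The alkyne in each member holds the triple bond C2-C4, with a methyl group on C4. In both reactions C7-C2 forms and C6-C4 forms, and no connection between atoms breaks as drawn. The C2-C4 bond is drawn triple in the alkyne and double in the product; N1 and C7, triple-bonded in the ylide, are double-bonded in the product. The one changed group stands on C2, an atom that gains a bond: an ethyl group in the ethyl member, a methoxymethyl group in the methoxymethyl member. Each group is attached through a methylene carbon, which bears a methyl group in the ethyl member and a methoxy group in the methoxymethyl member. Each product is a neutral five-membered ring of C2, C4, C6, N1 and C7, with methyl groups on C4 and C7.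

Two barriers that lie 1.0 kcal/mol or less apart count as too close to call; either member's barrier starts from the separated molecules; the geometries come from B3LYP-D3(BJ)/def2-SVP for both levels; all barriers here are electronic energies in the gas phase. The ethyl member's barrier stands at 8.9 kcal/mol and the methoxymethyl member's at 4.5 kcal/mol at B3LYP-D3(BJ)/def2-SVP; between the two lies a gap of 4.4 kcal/mol, the methoxymethyl member being the lower. At ωB97M-V/def2-TZVP the barrier is 11.5 kcal/mol for the ethyl member and 8.0 kcal/mol for the methoxymethyl member; the methoxymethyl member's is the lower by 3.5 kcal/mol. Set against B3LYP-D3(BJ)/def2-SVP, ωB97M-V/def2-TZVP moves the ethyl member's barrier by +2.6 kcal/mol and the methoxymethyl member's by +3.5 kcal/mol; taken as the methoxymethyl member's barrier less the ethyl member's, the gap is -4.4 kcal/mol at B3LYP-D3(BJ)/def2-SVP and -3.5 kcal/mol at ωB97M-V/def2-TZVP, a move of 0.9 kcal/mol. For the 242 pairs counted in this class, which 245 reactions make up, barriers move by 2.7 kcal/mol in the median, gaps by 0.4 kcal/mol, each taken without its sign; in eight of ten pairs the gap moves by 0.7 kcal/mol at most; of the 167 pairs whose gap is called at B3LYP-D3(BJ)/def2-SVP, the order at ωB97M-V/def2-TZVP is the same in 131, the reverse in none and too close to call in 36; this pair is one of those counted. If a further pair of this class is in question, carry the gap over from B3LYP-D3(BJ)/def2-SVP to ωB97M-V/def2-TZVP unchanged and allow 0.7 kcal/mol, which covers eight cases of ten; the barriers themselves move at least twice as far: 2.7 kcal/mol in the median against 0.4 kcal/mol; what is counted is what the change of level does to a pair's gap, not the error of either level. Worked on this pair: a move of 0.9 kcal/mol, beyond the allowance of 0.7 kcal/mol; the methoxymethyl member has the lower barrier at B3LYP-D3(BJ)/def2-SVP and at ωB97M-V/def2-TZVP alike: the order holds.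

How often such an estimate holds was counted on some computed cases of the class; for further cases it may hold less often.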